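`O=[N+]([O-])/[CH:6]=[CH:4]/[CH:2]=[CH2:3].Fc1c(F)c(F)c(C[CH:9]=[O:1])c(F)c1F`

Question: how high is the barrier of the step below, and what value does it take in each kind of energy in which one and the same saddle point can be quoted?

The nitro group sits directly on C6, one end of a chain of four carbons, C6, C4, C2 and C3, that holds two double bonds; the other end, C3, is a methylene end. In the partner, C9 carries the aldehyde oxygen O1, one hydrogen and a methylene group leading to a benzene ring with five fluorine atoms. The step as drawn is `O=[N+]([O-])/[CH:6]=[CH:4]/[CH:2]=[CH2:3].Fc1c(F)c(F)c(C[CH:9]=[O:1])c(F)c1F>>O=[N+]([O-])[C@@H:6]1[CH:4]=[CH:2][CH2:3][C@@H:9](Cc2c(F)c(F)c(F)c(F)c2F)[O:1]1`. The step drawn here, read from left to right, is a hetero-Diels-Alder reaction of a diene with a heterodienophile. Two bonds form, C3-C9 and C6-O1. C9-O1, C3-C2 and C4-C6 each drop to a single bond, and C2-C4 rises to a double bond. The product is a ring of six atoms that holds the nitro group on C6 and the fluorinated side chain on C9. The transition state in question is exo, and in it the reacting atoms form a ring of six atoms.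

How high does that saddle point stand, and how far does its height move from one kind of energy to the next? Throughout, energies are given in electronic energy at ωB97M-V/def2-TZVP//B3LYP-D3(BJ)/def2-SVP in the gas phase and a barrier is counted from the separated molecules, unless something else is named. The calculation gives a 27.4 kcal/mol barrier above the separated molecules, in electronic energy at ωB97M-V/def2-TZVP//B3LYP-D3(BJ)/def2-SVP in the gas phase.

Zero-point energy is the vibrational energy that a molecule retains even in its lowest vibrational state. With this term included, the saddle point carries a 29.7 kcal/mol barrier above the separated molecules, in electronic energy with zero-point energy at ωB97M-V/def2-TZVP//B3LYP-D3(BJ)/def2-SVP in the gas phase.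

Enthalpy is the next kind of energy, and here the saddle point carries a 28.6 kcal/mol barrier above the separated molecules, in enthalpy at ωB97M-V/def2-TZVP//B3LYP-D3(BJ)/def2-SVP in the gas phase. Put as a shift, going from electronic energy to enthalpy at B3LYP-D3(BJ)/def2-SVP in the gas phase raises the barrier, counted from the separated molecules, by 1.2 kcal/mol.

Free energy comes next, with a 44.4 kcal/mol barrier above the separated molecules, in free energy (harmonic, 1 atm) at ωB97M-V/def2-TZVP//B3LYP-D3(BJ)/def2-SVP in the gas phase. As a shift, going from electronic energy to free energy (harmonic, 1 atm) at B3LYP-D3(BJ)/def2-SVP in the gas phase raises the barrier, counted from the separated molecules, by 17.0 kcal/mol.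

Two choices remain within free energy: the treatment of low modes and the standard state. Taking the low modes first, the calculation arrives at a 45.2 kcal/mol barrier above the separated molecules, in free energy (low modes after Grimme, 1 atm) at ωB97M-V/def2-TZVP//B3LYP-D3(BJ)/def2-SVP in the gas phase. Keeping the harmonic treatment and changing the standard state leads to a 42.5 kcal/mol barrier above the separated molecules, in free energy (harmonic, 1 M) at ωB97M-V/def2-TZVP//B3LYP-D3(BJ)/def2-SVP in the gas phase. Applying both choices at once yields a 43.3 kcal/mol barrier above the separated molecules, in free energy (low modes after Grimme, 1 M) at ωB97M-V/def2-TZVP//B3LYP-D3(BJ)/def2-SVP in the gas phase.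

Where does the step lead? The step has a reaction energy of -16.2 kcal/mol between the minima at the two ends of the path, in electronic energy at ωB97M-V/def2-TZVP//B3LYP-D3(BJ)/def2-SVP in the gas phase. The step also has a reaction energy of -11.7 kcal/mol between the minima at the two ends of the path, in electronic energy at B3LYP-D3(BJ)/def2-SVP in the gas phase.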